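Look at the reaction as drawn: `C/[CH:1]=[C:3](/C)[C:4](N)=[CH2:9]>>C[CH:1]1[CH2:9][C:4](N)=[C:3]1C`. Which groups sit on the reacting atoms? An amino group sits on C4, a methyl group on its neighbour C3, and a second methyl group, beside one hydrogen, on C1, while C9 is a methylene end with two hydrogens. The steps classed with this one are steps that start from one molecule, taken from a public data set and computed anew; they share one pattern of bonds with it: a carbon-carbon bond forms, a carbon-carbon single bond becomes a double bond and two carbon-carbon double bonds become single bonds. Membership goes by the changing bonds and by which of them share an atom, not by what else the molecule bears; the largest member has 10 non-hydrogen atoms. Now take your case bond by bond. What is the reactant? It is one open-chain diene, with the double bonds C4-C9 and C3-C1 joined through the single bond C4-C3. Across C3-C1 the drawing gives the geometry: the methyl group on C1 stands cis to C4. Which atoms meet? The two ends of the diene, C1 and C9, and C1-C9 forms. C4-C9 drops to a single bond, C3-C1 drops to a single bond, and C4-C3 rises to a double bond. What do you get? The product is a cyclobutene, a ring of four carbons. C1 is now a saturated ring carbon bearing its hydrogen and methyl group, C9 is a ring methylene, and the amino group on C4 and the methyl group on C3 stand on the new double bond. Both barriers are electronic energies in the gas phase, counted from the minimum at the reactant end of the path, on geometries from B3LYP-D3(BJ)/def2-SVP. 43.3 kcal/mol at B3LYP-D3(BJ)/def2-SVP, 45.2 kcal/mol at ωB97M-V/def2-TZVP: this step's barrier moves by +1.9 kcal/mol between the two. Over 388 steps of the class, computed alike, that change has a median of +1.2 kcal/mol; its middle eight tenths run from -0.1 kcal/mol to +2.5 kcal/mol: this step lies inside that span. Here the allowance outweighs the class's median move, +1.2 kcal/mol; for a next step computed alike expect the barrier at ωB97M-V/def2-TZVP within 1.3 kcal/mol of its barrier at B3LYP-D3(BJ)/def2-SVP plus the class's median: the sum lay that near in eight of ten or more of the steps counted. This step's own barriers, 43.3 kcal/mol at B3LYP-D3(BJ)/def2-SVP and 45.2 kcal/mol at ωB97M-V/def2-TZVP, differ by 1.9 kcal/mol; adding the median gives 44.5 kcal/mol and leaves 0.7 kcal/mol: within the allowance. This step is itself among the 388 steps counted.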